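`N1CCc2nc(C(=O)Nc3[c:4]([c:8]([cH:6]cc3)-[c:3]3[cH:1]ccc4[c:5]3cn[nH]4)[CH3:2])sc2C1`

Start with the bond C8-C3 of compound P, `N1CCc2nc(C(=O)Nc3[c:4]([c:8]([cH:6]cc3)-[c:3]3[cH:1]ccc4[c:5]3cn[nH]4)[CH3:2])sc2C1`. Energies and geometries stem from a neural network potential, OrbMol v2. That single bond joins a benzene ring to the six-membered ring of an indazole, and the benzene ring also carries an amide nitrogen that leads out to a fused pair of rings holding sulfur and two further nitrogens. Of the four atoms beside the axis of compound P, C4 bears a methyl group, C6 bears a hydrogen, C5 belongs to a fused ring and C1 bears a hydrogen.

The second case is compound Q, `c12[c:15]([c:11]([cH:9]cn2)-[c:12]2[cH:10]c(NC(=O)c3cc(C(F)(F)F)c(Cl)cc3)cc[c:13]2[CH3:14])cccc1N`. Its bond C12-C11 runs from a benzene ring to the pyridine ring of a quinoline, and the other ring of that quinoline carries an amino group. An amide nitrogen on the benzene ring leads to a second benzene ring, which holds a chlorine and a trifluoromethyl group. Around C12-C11 of compound Q, C15 belongs to a fused ring, C9 bears a hydrogen, C13 bears a methyl group and C10 bears a hydrogen.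

The third is compound R, `[CH3:22][c:23]1c(C(NC2CC2)=O)[nH][cH:17][c:24]1-[c:18]1[cH:19][nH]c2[c:20]1ccc(c2)C(F)(F)F`. Here C24-C18 joins a pyrrole ring, which carries an amide with a cyclopropyl group on its nitrogen, to the five-membered ring of an indole, and the six-membered ring of that indole holds a trifluoromethyl group. Around C24-C18 of compound R, C23 bears a methyl group, C17 bears a hydrogen, C20 belongs to a fused ring and C19 bears a hydrogen.

Each shows a rotation about the bond that joins two aromatic rings, through the flat form. How do the barriers rank?

Follow each one through the turn, edge by edge. Going through the plane brings C4 of compound P past C1 and C6 past C5. Going through the plane brings C13 of compound Q past C9 and C10 past C15. Going through the plane brings C23 of compound R past C19 and C17 past C20.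

Now take the angles, in the same sequence. The twist about C8-C3 of compound P moves from about 60° through 3° at the top to about 60°. At the outset the angle between the two ring planes of compound Q is about 75°, at the top 9°, at the finish about 75°. At the top the angle between the two ring planes of compound R comes to 4°; it is about 45° at the outset and about 50° at the finish.

The hydrogens on the methyl edge are the atoms to watch at the top. On the edge where C4 of compound P faces C1, the closest contact at the top is H2···H1 at 1.90 Å. Where C13 of compound Q passes C9, the nearest approach is H14···H9 at 1.92 Å. Where C23 of compound R passes C19, H22···H19 closes to 2.11 Å at the top.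

Energies come next. Barriers start from the starting form, in gas-phase electronic energy. The first path crosses a saddle point 14.7 kcal/mol above the start for compound P. The second path tops out at a saddle point 20.3 kcal/mol above the start for compound Q. The third path carries a barrier of 3.3 kcal/mol for compound R. One starting conformer of each molecule was followed. End minus start of compound P is 0.5 kcal/mol, too little to call one the lower. One transition state was located per molecule, and more may exist. End minus start of compound Q comes to 0.2 kcal/mol, and the two count as level. The potential was fitted to ωB97M-V with def2-TZVPD. The end minus the start of compound R comes to 0.0 kcal/mol, and the two count as level. From the lowest barrier to the highest the order is compound R, compound P, compound Q. Keep the amide arms and the outer rings in view when you read that sequence. These molecules differ in more than the groups next to the axis.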